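`C[N-:9][N+:8]#[C:3]C(F)(F)F.CC(C)OC[C:1]#[CH:2]`

Which bonds have to be made and which broken at C3, C2, N9 and C1 in `C[N-:9][N+:8]#[C:3]C(F)(F)F.CC(C)OC[C:1]#[CH:2]>>CC(C)OC[c:1]1[n:9](C)[n:8][c:3](C(F)(F)F)[cH:2]1`?

As drawn, from left to right, this step is a 1,3-dipolar cycloaddition of a nitrile imine to an alkyne.

Two bonds are new on the product side: C3-C2 and N9-C1. Each of them joins an end of one molecule to an end of the other. No bond is gone altogether in the drawing; what is gone is the triple bonding of two pairs of atoms. C3-N8 is a triple bond on the left and a ring bond on the right, and C2-C1 is likewise a triple bond on the left and a ring bond on the right.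

The nitrile imine `C[N-:9][N+:8]#[C:3]C(F)(F)F` offers a chain of three reacting atoms, N9, N8 and C3, with a negative formal charge on N9 and a positive formal charge on N8. N9 carries a methyl group, C3 carries a trifluoromethyl group, and N8 has no substituent. The alkyne `[CH:2]#[C:1]COC(C)C` is a terminal one: C2 carries a hydrogen, and C1 carries a methylene group, whose oxygen links it to an isopropyl group as an ether.

The product `CC(C)OC[c:1]1[cH:2][c:3](C(F)(F)F)[n:8][n:9]1C` is a neutral five-membered ring of N9, N8, C3, C2 and C1, with its two nitrogens adjacent. The methyl group on N9 and the methylene group on C1 stand on neighbouring ring atoms, and C2, with its hydrogen, lies between C1 and C3, the carbon with the trifluoromethyl group.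

The geometries come from B3LYP-D3(BJ)/def2-SVP and stay the same at both levels; a reaction energy is the difference between the separate, relaxed molecules of the two sides; the comparison is of electronic energies in the gas phase. For this step the calculation gives a reaction energy of -120.8 kcal/mol at B3LYP-D3(BJ)/def2-SVP and of -110.8 kcal/mol at B3LYP-D3(BJ)/def2-TZVP: the reaction energy shifts by +10.0 kcal/mol. For this class (384 counted steps), the median shift is +8.7 kcal/mol, with eight of ten between +7.9 kcal/mol and +10.2 kcal/mol; among those counted, this step lies inside that span. On a further step of the class, the reaction energy at B3LYP-D3(BJ)/def2-TZVP is estimated as the one at B3LYP-D3(BJ)/def2-SVP plus 8.7 kcal/mol, with a margin of 1.5 kcal/mol, that span's farthest reach from its median; the margin is on the shift between the two levels alone, not on how accurate either level is. Applied to this step, the rule turns -120.8 kcal/mol into -112.1 kcal/mol (plus 8.7 kcal/mol); the calculation at B3LYP-D3(BJ)/def2-TZVP has -110.8 kcal/mol; 1.3 kcal/mol apart, inside the margin.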